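In `COC(=O)[C:8]1=[C:1](OC(C)=O)[C@H:6]2CC[C@@H:4]1[C:9]2=[O:2]>>COC(=O)[C:8]1=[CH:4]CC[CH:6]=[C:1]1OC(C)=O.[C-:9]#[O+:2]`, the reactant carries a methyl ester group on C8 and an acetoxy group on C1. The ester's carbonyl carbon is attached directly to C8, and the acetoxy group is attached to C1 through its oxygen. These two substituted carbons share the double bond C1-C8. Beside them stand the carbons that bear the breaking bonds: C4 is bonded to C8, and C6 is bonded to C1. Each of C4 and C6 bears one hydrogen and is drawn as a stereocentre, and two methylene groups link them through a second path. Both are also bonded to C9, the carbon of a ketone whose oxygen is O2. C9 carries no further substituent. In the reaction, two bonds break, C6-C9 and C4-C9, and C9 departs with O2 as carbon monoxide, its C9-O2 bond drawn as a triple bond. In the organic fragment, C1-C8 drops to a single bond, whereas C6-C1 rises to a double bond and C8-C4 rises to a double bond. The carbons C4, C8, C1 and C6 now make up a diene, and its two ends, C4 and C6, each bear one hydrogen.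

We have computed 33 reactions of this reaction's class ourselves and counted them into a card (a summary in numbers, counted over reactions of one class); as drawn, each of them is a cheletropic loss of carbon monoxide from a cyclic ketone to a diene; these reactions all start from a 7-norbornenone with groups on both carbons of the double bond; each holds 15 to 19 non-hydrogen atoms in all. All energies here are electronic, at ωB97M-V/def2-TZVP//B3LYP-D3(BJ)/def2-SVP in the gas phase, and a barrier is measured from the minimum at the reactant end of the path. Eight of ten barriers of the card lie between 35.6 kcal/mol and 39.3 kcal/mol; the median is 38.1 kcal/mol. On its own members, one left out at a time, the card's estimate errs by 1.2 kcal/mol on the mean and stays within two kcal/mol for 82% of them. The other members' median gives this reaction 38.1 kcal/mol. Calculated, this reaction's barrier is 35.7 kcal/mol. Against the card's middle eight tenths this barrier lies at the span's lower edge, within 0.1 kcal/mol of that end. By 2.4 kcal/mol the estimate is too high: a miss larger than the card's mean error, 1.2 kcal/mol. Of the two breaking bonds the card counts, in each reaction, the shorter and the longer; at the saddle point, for the shorter breaking bond (C4-C9 here) the card's middle eight tenths run from 1.96 Å to 2.10 Å, the card's estimate is 2.05 Å, the calculated length 1.96 Å; for the longer breaking bond (C6-C9 here) the card's middle eight tenths run from 2.11 Å to 2.27 Å, the card's estimate is 2.15 Å, the calculated length 2.33 Å.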